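Take the forecaster's seat for a moment. It could see the structures, the bonds that change, the level and the medium, and it could see no number from the calculation. So what did it have in front of it? Here is the step as drawn: `CC1(C)C[C@H:2]2[CH:3]=[N:5][C@:6]1(C)[N:1]=[N:4]2>>CC1(C)C[CH:2]=[CH:3][N:5]=[C:6]1C.[N:4]#[N:1]`. As drawn, from left to right, this step is a retro-Diels-Alder loss of dinitrogen from the bicyclic adduct of an azine and an alkene.

Read the reactant with me, because everything you can say in advance starts there. C2 and C6 are the two bridgeheads, and three two-atom bridges run between them. One bridge is the azo pair N1 and N4, joined to each other by a double bond. The second is the imine pair C3 and N5, and the third is a methylene joined to a carbon with two methyl groups. C2 carries a hydrogen, while C6 carries a methyl group and no hydrogen.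

What has to change? C6-N1 breaks and N4-C2 breaks, so N1 and N4 leave as dinitrogen, joined by a triple bond. In what remains, C3-N5 drops to a single bond, while C6-N5 and C2-C3 each rise to a double bond. You are left with a six-membered ring that contains N5.

What would you reason from here? The forecaster reasoned that the strong triple bond of the leaving nitrogen would drive the step. It expected a barrier in the usual range for thermal loss of nitrogen from a bridged azo compound. And how far should each bond stretch? The forecaster thought that a quaternary carbon bearing a methyl group and bound to N5 would stabilise partial radical or cationic character better than the methine at C2. It expected C6-N1 to be stretched further than N4-C2 at the saddle point. The forecaster pictured the nitrogen-nitrogen bond as only partly shortened toward a triple bond at that point. It concluded that the geometry would look neither clearly like the reactant nor clearly like the product, and that the transition state would be central.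

Now open the calculation, and begin with the path itself. The path has a single stage, and the structure at its summit has a single imaginary frequency of 497i cm-1.

Energies come next. What follows is electronic energy at ωB97M-V/def2-TZVP on geometries from B3LYP-D3(BJ)/def2-SVP in the gas phase wherever nothing else is named, with each barrier counted from the reactant at its lowest located minimum. The step as a whole carries a reaction energy of -35.0 kcal/mol in electronic energy between the separate, relaxed molecules of the two sides at ωB97M-V/def2-TZVP//B3LYP-D3(BJ)/def2-SVP in the gas phase. How high is the climb on the way there? The calculation gives a barrier of 10.1 kcal/mol in electronic energy above the reactant at its lowest located minimum at ωB97M-V/def2-TZVP//B3LYP-D3(BJ)/def2-SVP in the gas phase. The blind forecast of 31.0 kcal/mol for the barrier in electronic energy above the reactant at its lowest located minimum at ωB97M-V/def2-TZVP//B3LYP-D3(BJ)/def2-SVP in the gas phase came out 20.9 kcal/mol too high.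

Now look at the two bonds that break. Start at C6, where the optimised structures span the range from a C6-N1 distance of 1.52 Å at the reactant end of the path to a C6-N1 distance of 1.80 Å at the transition state. The forecast of 2.15 Å for C6-N1 came out 0.35 Å too long. At C2 the stretch runs from an N4-C2 distance of 1.51 Å at the reactant end of the path to an N4-C2 distance of 1.83 Å at the transition state. The forecast of 1.95 Å for N4-C2 came out 0.12 Å too long, which counts as a hit.

Distances are one measure of a bond, and bond orders are another. Bond orders are Wiberg bond orders in the IAO basis and charges are IAO charges, at B3LYP-D3(BJ)/def2-SVP. The two breaking bonds show C6-N1 with a bond order of 0.58 at the transition state and N4-C2 with a bond order of 0.57. Inside the ring you find C6-N5 with a bond order of 1.24, C2-C3 with a bond order of 1.24 and C3-N5 with a bond order of 1.59. The departing nitrogen pair has N1-N4 with a bond order of 2.32.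

So how far along is the step at its summit? C6-N1 has covered 37% of the way to its product bond order, and N4-C2 has covered 39% of the way to its product bond order. At the transition state, N4-C2 and C6-N1 are about equally far along, and the calculation reports a synchronicity of 0.98 at the transition state. Along the path N4-C2 and C6-N1 change together. Of the stretching of the two breaking bonds in the imaginary mode, C6-N1 makes up 42%. The two breaking bonds have made 38% of their change in bond order on average at the transition state. The blind forecast that the transition state would be central does not hold: this is an early transition state.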